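A: Begin with what the forecaster could see. It had the drawn reactant `O=[CH:4][CH2:1][C:3](=[O:8])[NH2:5]`, the two products `[O:8]=[C:3]=[CH2:1]` and `O=[CH:4][NH2:5]`, the list of bonds that change, and the method. It had no energy, no distance and no bond order from the calculation.

B: And the bonds as drawn?

A: N5-C4 forms. C1-C4 breaks and C3-N5 breaks. The amino group moves from the amide carbon to the formyl carbon. The reacting atoms N5, C3, C1 and C4 close a ring of four at the transition state.

B: How did the forecaster get from there to a barrier?

A: The forecaster reasoned that a ring of four atoms would be costly to reach. It thought that the lone pair on nitrogen could soften that penalty somewhat. The forecaster mistakenly judged that the carbon-carbon bond to be cut should be an ordinary single bond with nothing to weaken it, when in fact the amide carbonyl can stabilise an anion or radical left on C1. It expected the price of disturbing the amide to stay.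

B: And the geometry?

A: The forecaster pictured the nitrogen roughly midway between its two carbons, and it expected both of its bonds to be stretched to one common length. It reasoned that both changes should be about midway, and it guessed a central transition state.

B: Then the saddle point itself. Where do the three bonds stand?

A: The optimised structure has lengths of 1.66 Å for N5-C4 and 2.10 Å for C1-C4 and 1.56 Å for C3-N5 at the transition state. For reference, the amide bond starts from a C3-N5 distance of 1.36 Å at the reactant end of the path, and the new bond ends at an N5-C4 distance of 1.35 Å at the product end of the path.

B: Distances are one scale. What about bond orders?

A: A word on definitions: the charges are IAO charges and the bond orders are of Wiberg's kind, in the IAO basis, at B3LYP-D3(BJ)/def2-SVP. On that scale N5-C4 stands at 53% of its change in bond order at the transition state, and C3-N5 stands at 38% of its change in bond order. For the carbon-carbon bond, C1-C4 stands at 57% of its change in bond order.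

B: And the average?

A: The calculation gives that the three forming and breaking bonds have made 50% of their change in bond order on average, with a synchronicity of 0.89 at the transition state. Also, the path has a single stage.

B: Which bond carries the motion over the top?

A: The calculation finds a single imaginary frequency of 440i cm-1. In it C1-C4 makes up 54% of the stretching of the three forming and breaking bonds in the imaginary mode, while C3-N5 makes up 9% of the stretching of the three forming and breaking bonds in the imaginary mode.

B: Now the height. By which convention?

A: Throughout, the level is ωB97M-V/def2-TZVP//B3LYP-D3(BJ)/def2-SVP in the gas phase and the energies are given in electronic energy, unless something else is named; a barrier is counted from the minimum at the reactant end of the path. The calculation gives that on this one geometry the barrier in electronic energy above the minimum at the reactant end of the path in the gas phase comes to 59.9 kcal/mol at B3LYP-D3(BJ)/def2-SVP, 60.4 kcal/mol at M06-2X/def2-TZVP and 61.3 kcal/mol at ωB97M-V/def2-TZVP. The products lie at a reaction energy of 21.7 kcal/mol in electronic energy between the minima at the two ends of the path at ωB97M-V/def2-TZVP//B3LYP-D3(BJ)/def2-SVP in the gas phase.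

B: Go through the guesses one at a time. The height?

A: On the energy, the blind forecast of 50.0 kcal/mol for the barrier in electronic energy above the minimum at the reactant end of the path at ωB97M-V/def2-TZVP//B3LYP-D3(BJ)/def2-SVP in the gas phase came out 11.3 kcal/mol too low.

B: The new bond to nitrogen?

A: There the blind forecast of 1.90 Å for N5-C4 at the transition state came out 0.24 Å too long.

B: The old one?

A: There the forecast of 1.90 Å for C3-N5 came out 0.34 Å too long.

B: And the place of the saddle point on the path?

A: On that item, the blind forecast that the transition state would be central holds: the transition state is central.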